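The groups on the reacting atoms can be read straight off the drawing of `CCC(=O)[N-:3][N+:6](C)=[CH2:4].Br[C:7]#[CH:5]>>CCC(=O)[N:3]1[N:6](C)[CH2:4][C:7](Br)=[CH:5]1`. As drawn, from left to right, this step is a 1,3-dipolar cycloaddition of an azomethine imine to an alkyne.

The left-hand molecule, `[CH2:4]=[N+:6](C)[N-:3]C(=O)CC`, is an open chain with the three-atom unit N3, N6 and C4 at its centre. N3 carries the formal negative charge and a propanoyl group, whose carbonyl carbon is bonded directly to N3, with the ethyl chain beyond it. N6 carries the formal positive charge and a methyl group, and it is double-bonded to C4. C4 is a bare methylene end with two hydrogens and no other substituent. The right-hand molecule, `[CH:5]#[C:7]Br`, is bromoacetylene, two carbons joined by a triple bond: C7 bears the bromine and C5 bears a hydrogen.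

Two bonds form, and each joins an end of the three-atom unit to an end of the alkyne. The methylene carbon C4 bonds to the bromine-bearing carbon C7 in the new bond C4-C7. The negatively charged nitrogen N3 bonds to the hydrogen-bearing carbon C5 in the new bond N3-C5. Two bonds change order in the drawing: C4-N6 drops to a single bond, and C7-C5 drops from a triple to a double bond.

The product, `CCC(=O)[N:3]1[CH:5]=[C:7](Br)[CH2:4][N:6]1C`, holds a new five-membered ring of N3, N6, C4, C7 and C5, and both formal charges are gone. C4 is now a ring methylene, and the ring double bond carries the bromine at C7 and the hydrogen at C5.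

Electronic energies in the gas phase, barriers from the separated molecules; both levels on geometries from B3LYP-D3(BJ)/def2-SVP. This step's barrier reads 14.2 kcal/mol at B3LYP/def2-SVP and 7.0 kcal/mol at B3LYP-D3(BJ)/def2-SVP, a move by -7.2 kcal/mol. Its class, 53 steps computed alike, has a median of -7.6 kcal/mol for that change, with eight of ten from -9.3 kcal/mol to -6.8 kcal/mol: this step lies inside that span. The barrier at B3LYP/def2-SVP with the class's median added came within 1.7 kcal/mol of the barrier at B3LYP-D3(BJ)/def2-SVP in eight of ten or more of these steps: allow for as much on a next step of the class. Held against this step: the sum, 6.6 kcal/mol, lies 0.4 kcal/mol from the barrier at B3LYP-D3(BJ)/def2-SVP, 7.0 kcal/mol: inside the allowance.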